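Student: How high is the barrier of this step, and how far does that number differ from one level of theory to the next?

Tutor: Let us start with the groups on the reacting atoms, as drawn in `C[C:5](=[CH2:7])[C:1](F)=[CH2:8].C1COC(C[CH:4]=[O:6])O1>>C[C:5]1=[C:1](F)[CH2:8][C@H:4](CC2OCCO2)[O:6][CH2:7]1`. In `[CH2:7]=[C:5](C)[C:1](=[CH2:8])F`, C1 carries the fluorine and C5 carries the methyl group. These two carbons are joined to each other, and each one bears a methylene end: C8 on C1, C7 on C5. In `[O:6]=[CH:4]CC1OCCO1`, C4 is the aldehyde carbon, double-bonded to O6 and holding one hydrogen. Its remaining bond goes to a methylene group, and that group leads to a five-membered ring with two oxygens in it.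

Now read across the arrow. Two bonds form, C8-C4 and C7-O6. C4-O6 drops to a single bond, and so do C8-C1 and C5-C7, while C1-C5 rises to a double bond.

The step drawn here, read from left to right, is a hetero-Diels-Alder reaction of a diene with a heterodienophile.

In the calculation, the reacting atoms form a ring of six atoms at the saddle point, and its shape is endo. That saddle point and the minima on both sides were optimised at B3LYP-D3(BJ)/def2-SVP, and every other level here is a single point on those geometries. So three questions are open. How high is the saddle point above the separated molecules? What is the energy of the reaction? And what does each further level give for these two quantities?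

Unless the sentence names something else, read every energy as electronic energy at B3LYP-D3(BJ)/def2-SVP in the gas phase and every barrier as measured from the separated molecules.

Take the geometry's own level to begin with. For this step the calculation gives a barrier of 17.9 kcal/mol above the separated molecules, in electronic energy at B3LYP-D3(BJ)/def2-SVP in the gas phase. Across the arrow it gives a reaction energy of -29.8 kcal/mol between the separate, relaxed molecules of the two sides, in electronic energy at B3LYP-D3(BJ)/def2-SVP in the gas phase.

Now turn to the single point at B3LYP/6-31G(d). Here the step has a barrier of 25.8 kcal/mol above the separated molecules, in electronic energy at B3LYP/6-31G(d)//B3LYP-D3(BJ)/def2-SVP in the gas phase. The two sides of the arrow are separated by a reaction energy of -21.4 kcal/mol between the separate, relaxed molecules of the two sides, in electronic energy at B3LYP/6-31G(d)//B3LYP-D3(BJ)/def2-SVP in the gas phase. What is the shift in the barrier? From B3LYP-D3(BJ)/def2-SVP to B3LYP/6-31G(d)//B3LYP-D3(BJ)/def2-SVP the barrier, counted from the separated molecules, rises by 7.9 kcal/mol; both barriers are in electronic energy in the gas phase.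

One further single point remains on those geometries. Its result for the two sides of the arrow is a reaction energy of -27.9 kcal/mol between the separate, relaxed molecules of the two sides, in electronic energy at ωB97M-V/def2-TZVP//B3LYP-D3(BJ)/def2-SVP in the gas phase. For the saddle point it yields a barrier of 25.0 kcal/mol above the separated molecules, in electronic energy at ωB97M-V/def2-TZVP//B3LYP-D3(BJ)/def2-SVP in the gas phase. And the shift against the geometry's own level? From B3LYP-D3(BJ)/def2-SVP to ωB97M-V/def2-TZVP//B3LYP-D3(BJ)/def2-SVP the barrier, counted from the separated molecules, rises by 7.1 kcal/mol; both barriers are in electronic energy in the gas phase.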